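`C[CH:2]=[N+:9]=[N-:1].C/[CH:4]=[N:8]/C`

The bonds change in a ring of five atoms, N1, N9, C2, C4 and N8, and the step runs `C[CH:2]=[N+:9]=[N-:1].C/[CH:4]=[N:8]/C>>C[C@@H:2]1[N:9]=[N:1][N:8](C)[C@H:4]1C`. The step drawn here, read from left to right, is a 1,3-dipolar cycloaddition of a diazo compound to an imine. Partner A is `C[CH:2]=[N+:9]=[N-:1]`, which bears N1, C2 and N9, and partner B is `C/[CH:4]=[N:8]/C`, which bears C4 and N8.

Which bonds have to change? Two bonds form, C2-C4 and N1-N8. C2-N9 drops to a single bond, and C4-N8 drops to a single bond. One methyl group stands on C2, another on C4 and a third on N8. The formal charges on N9 and N1 are gone in the product.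

How long are the new bonds at the saddle point? The optimised structure has lengths of 2.09 Å for C2-C4 and 2.21 Å for N1-N8 at the transition state. The closed ring has C2-C4 at 1.54 Å at the product end of the path and N1-N8 at 1.37 Å.

The charges are IAO charges and the bond orders are of Wiberg's kind, in the IAO basis, at B3LYP-D3(BJ)/def2-SVP. How far has each new bond come? C2-C4 has made 44% of its change in bond order at the transition state, and N1-N8 has made 27% of its change in bond order. The bonds drawn double in the partners carry a C2-N9 bond order of 1.19, a C4-N8 bond order of 1.52 and an N9-N1 bond order of 2.32.

Where on the way from partners to ring does this structure lie? On average the two forming bonds stand at 36% of their change in bond order, and the saddle point is early. The path has a single stage, and the saddle point has a single imaginary frequency of 446i cm-1.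

Which partner gives electrons? Partner A has given up 0.14 e of charge at the transition state, and partner B has taken up 0.14 e of charge at the transition state. Which pair of frontier orbitals lies closer? The gap from the HOMO of partner B to the LUMO of partner A at B3LYP-D3(BJ)/def2-SVP, 5.5 eV, is smaller than the gap from the HOMO of partner A to the LUMO of partner B at B3LYP-D3(BJ)/def2-SVP, 5.8 eV.

What does it cost to bend each partner into its shape at the saddle point? Energies are given in enthalpy at ωB97M-V/def2-TZVP//B3LYP-D3(BJ)/def2-SVP in the gas phase, unless something else is named, and a barrier is counted from the complex of the two partners. For the bending itself, the electronic distortion energy of partner A at B3LYP-D3(BJ)/def2-SVP in the gas phase, 22.1 kcal/mol, is larger than that of partner B, 11.3 kcal/mol. Facing this cost, the calculation has an electronic interaction energy of -17.5 kcal/mol between the two distorted partners at the transition state at B3LYP-D3(BJ)/def2-SVP in the gas phase.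

How high is the barrier? The calculation puts it as a 20.7 kcal/mol barrier in enthalpy above the complex of the two partners at ωB97M-V/def2-TZVP//B3LYP-D3(BJ)/def2-SVP in the gas phase.

Where does the step end, once the ring has closed? The path ends with a -26.3 kcal/mol reaction energy in enthalpy between the minima at the two ends of the path at ωB97M-V/def2-TZVP//B3LYP-D3(BJ)/def2-SVP in the gas phase.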